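Bonds to make and break in `c1coc([C:6](/[CH:3]=[CH:2]\[CH:5]=[CH2:8])=[CH:10]/[CH:9]=[CH2:11])c1>>c1coc([C:6]2=[CH:3]/[CH:2]=[CH:5]\[CH2:8][CH2:11]/[CH:9]=[CH:10]\2)c1`: C8-C11 forms, and no bond breaks outright. The rest is double bonds changing place along the chain. As drawn, C8-C5, C9-C11, C2-C3 and C6-C10 each drops to a single bond, and C5-C2, C3-C6 and C10-C9 each rises to a double bond. The chain runs from C8 through C5, C2, C3 and C6, then on through C10 and C9 to C11. C8 and C11 are its two methylene ends, so joining them closes a ring. The product ring has eight carbons, and the furan ring hangs on C6.

As drawn, from left to right, this step is an 8 pi electrocyclic ring closure of an octatetraene. The barrier is counted from the lowest conformer of the tetraene; the reactant end of the computed path is a coiled form of the chain that lies above that conformer, so a height counted from that end is smaller and is not the barrier of the reaction.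

For the energies I work from one set of geometries. The saddle point and the minima on both sides were optimised at B3LYP-D3(BJ)/def2-SVP, and every other level here is a single point on those geometries. What is open: how high is the barrier at each level? How far apart are the values from level to level? And what is the reaction energy at each one? For these notes, unless the sentence names something else, read every energy as electronic energy at B3LYP-D3(BJ)/def2-SVP in the gas phase and every barrier as measured from the reactant at its lowest located minimum.

Shifts come ahead of the values. B3LYP-D3(BJ)/6-31G(d) keeps the functional of the geometry's level and swaps the basis set, and I take it up here. With B3LYP-D3(BJ)/def2-SVP as the reference, B3LYP-D3(BJ)/6-31G(d)//B3LYP-D3(BJ)/def2-SVP moves the barrier, counted from the reactant at its lowest located minimum, by no more than 0.4 kcal/mol, in electronic energy in the gas phase: the two values count as about the same. Next is M06-2X/6-31G(d), which has that same basis set and another functional. With B3LYP-D3(BJ)/def2-SVP as the reference, M06-2X/6-31G(d)//B3LYP-D3(BJ)/def2-SVP gives a barrier, counted from the reactant at its lowest located minimum, that is 2.4 kcal/mol higher, in electronic energy in the gas phase.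

Now the heights themselves, in the same order of levels, with the geometry's own level at the head. With the saddle point and the minima on both sides kept as optimised at B3LYP-D3(BJ)/def2-SVP, the barrier in electronic energy above the reactant at its lowest located minimum in the gas phase comes to 13.2 kcal/mol at B3LYP-D3(BJ)/def2-SVP, 12.8 kcal/mol at B3LYP-D3(BJ)/6-31G(d) and 15.6 kcal/mol at M06-2X/6-31G(d).

Reaction energies get their own entry, in that order again. The step comes with a reaction energy that comes to -14.1 kcal/mol between the reactant and the product, each at its lowest located minimum, in electronic energy at B3LYP-D3(BJ)/def2-SVP in the gas phase. Next in line stands a reaction energy that comes to -13.8 kcal/mol between the reactant and the product, each at its lowest located minimum, in electronic energy at B3LYP-D3(BJ)/6-31G(d)//B3LYP-D3(BJ)/def2-SVP in the gas phase. Then comes a reaction energy that comes to -17.2 kcal/mol between the reactant and the product, each at its lowest located minimum, in electronic energy at M06-2X/6-31G(d)//B3LYP-D3(BJ)/def2-SVP in the gas phase.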